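Take the reacting atoms of `CC/[CH:3]=[N+:9](/C)[O-:5].C[C:6](CC#N)=[CH2:8]>>CC[C@@H:3]1[N:9](C)[O:5][CH2:8][C@:6]1(C)CC#N` in turn. C3 carries an ethyl group and a hydrogen and is double-bonded to N9, which carries a methyl group, a formal positive charge and O5 with its formal negative charge. On the other molecule, C6 bears a methyl group and a cyanomethyl group, and C8 is a bare methylene end.

As drawn, from left to right, this step is a 1,3-dipolar cycloaddition of a nitrone to an alkene.

What must change? Two bonds form, C3-C6 and O5-C8. C3-N9 drops to a single bond, and so does C6-C8. The product holds a ring of five atoms: C3, N9, O5, C8 and C6.

Where does the calculation locate the step? The saddle point is endo, with the methyl group on C6 as the reference group, and its reacting atoms form a ring of five atoms. This saddle point and the minima on both sides were optimised at B3LYP-D3(BJ)/def2-SVP in the gas phase. Every other level here is a single point on those geometries.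

What does each of these other levels do to the barrier? Unless something else is named, an energy here is an electronic energy at B3LYP-D3(BJ)/def2-SVP in the gas phase and a barrier is counted from the separated molecules. In the first single point the basis set stays as it was, and going from B3LYP-D3(BJ)/def2-SVP to B3LYP/def2-SVP//B3LYP-D3(BJ)/def2-SVP, in electronic energy in the gas phase, raises the barrier, counted from the separated molecules, by 11.1 kcal/mol. The second single point brings in another basis set: going from B3LYP-D3(BJ)/def2-SVP to B3LYP/6-31G(d)//B3LYP-D3(BJ)/def2-SVP, in electronic energy in the gas phase, raises the barrier, counted from the separated molecules, by 10.6 kcal/mol (this shift includes the effect of dropping the dispersion correction). The third pairs another functional with the basis set of the geometry's level: going from B3LYP-D3(BJ)/def2-SVP to ωB97X-D/def2-SVP//B3LYP-D3(BJ)/def2-SVP, in electronic energy in the gas phase, raises the barrier, counted from the separated molecules, by 2.1 kcal/mol. For the fourth, with another functional and another basis set, going from B3LYP-D3(BJ)/def2-SVP to M06-2X/6-311+G(d,p)//B3LYP-D3(BJ)/def2-SVP, in electronic energy in the gas phase, raises the barrier, counted from the separated molecules, by 4.0 kcal/mol.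

How high, then, is the barrier at each level? The starting figure is a 12.9 kcal/mol barrier at B3LYP-D3(BJ)/def2-SVP in the gas phase, in electronic energy, above the separated molecules. The first single point carries a 24.0 kcal/mol barrier at B3LYP/def2-SVP//B3LYP-D3(BJ)/def2-SVP in the gas phase, in electronic energy, above the separated molecules. With the second, the calculation has a 23.5 kcal/mol barrier at B3LYP/6-31G(d)//B3LYP-D3(BJ)/def2-SVP in the gas phase, in electronic energy, above the separated molecules. The third single point yields a 15.0 kcal/mol barrier at ωB97X-D/def2-SVP//B3LYP-D3(BJ)/def2-SVP in the gas phase, in electronic energy, above the separated molecules. The fourth yields a 16.9 kcal/mol barrier at M06-2X/6-311+G(d,p)//B3LYP-D3(BJ)/def2-SVP in the gas phase, in electronic energy, above the separated molecules.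

What separates the two sides of the step in energy? The optimisation level itself gives a reaction energy of -26.3 kcal/mol at B3LYP-D3(BJ)/def2-SVP in the gas phase, in electronic energy, between the separate, relaxed molecules of the two sides. The first single point stands at a reaction energy of -16.8 kcal/mol at B3LYP/def2-SVP//B3LYP-D3(BJ)/def2-SVP in the gas phase, in electronic energy, between the separate, relaxed molecules of the two sides. The second stands at a reaction energy of -18.7 kcal/mol at B3LYP/6-31G(d)//B3LYP-D3(BJ)/def2-SVP in the gas phase, in electronic energy, between the separate, relaxed molecules of the two sides. For the third, the figure is a reaction energy of -33.4 kcal/mol at ωB97X-D/def2-SVP//B3LYP-D3(BJ)/def2-SVP in the gas phase, in electronic energy, between the separate, relaxed molecules of the two sides. The fourth closes the series with a reaction energy of -31.3 kcal/mol at M06-2X/6-311+G(d,p)//B3LYP-D3(BJ)/def2-SVP in the gas phase, in electronic energy, between the separate, relaxed molecules of the two sides.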